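The diene `CCc1ccco1` is a furan: a five-membered ring of one oxygen and four carbons. With labels it reads `CC[c:2]1o[cH:6][cH:7][cH:8]1`. C2 and C6 are the two ring carbons bonded to the oxygen. C2 bears an ethyl group, C6 a hydrogen. C8 and C7 are the two remaining ring carbons, each with one hydrogen. The dienophile `N#C/[CH:5]=[CH:9]\C#N` is an alkene whose carbons C5 and C9 each carry one hydrogen and one cyano group.

The product `CC[C@@:2]12O[C@@H:6]([CH:7]=[CH:8]1)[C@@H:9](C#N)[C@H:5]2C#N` tells which bonds must change. Two bonds form, C2-C5 and C6-C9. C2-C8 drops to a single bond, and C7-C6 drops to a single bond as well. C8-C7 rises to a double bond. C5-C9 drops to a single bond. The oxygen stays bonded to C2 and C6 and bridges the new carbocycle, while both cyano groups remain on neighbouring carbons. At the saddle point the reacting atoms form a ring of six atoms, and the approach located is the endo one.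

How high does this saddle point lie above the two separated molecules? What does the answer become when other levels are applied as single points to the stationary points already optimised? An energy needs a convention: the level is B3LYP-D3(BJ)/def2-SVP in the gas phase and the energies are given in electronic energy, unless something else is named; a barrier is counted from the separated molecules.

For the geometry's own level, the optimised structures yield a barrier in electronic energy above the separated molecules at B3LYP-D3(BJ)/def2-SVP in the gas phase that comes to 10.8 kcal/mol. A single-point evaluation on the same stationary points gives a barrier in electronic energy above the separated molecules at B3LYP/6-31G(d)//B3LYP-D3(BJ)/def2-SVP in the gas phase that comes to 19.8 kcal/mol. The third level in the set returns a barrier in electronic energy above the separated molecules at ωB97M-V/def2-TZVP//B3LYP-D3(BJ)/def2-SVP in the gas phase that comes to 12.3 kcal/mol.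

Where does the product lie relative to the reactants? The geometry's own level has a reaction energy of -10.3 kcal/mol in electronic energy between the separate, relaxed molecules of the two sides at B3LYP-D3(BJ)/def2-SVP in the gas phase. The next level in the order delivers a reaction energy of -1.9 kcal/mol in electronic energy between the separate, relaxed molecules of the two sides at B3LYP/6-31G(d)//B3LYP-D3(BJ)/def2-SVP in the gas phase. For the remaining level the calculation finds a reaction energy of -17.0 kcal/mol in electronic energy between the separate, relaxed molecules of the two sides at ωB97M-V/def2-TZVP//B3LYP-D3(BJ)/def2-SVP in the gas phase.

The shifts of the barrier against the geometry's own level are taken in the same order. As computed for this saddle point, going from B3LYP-D3(BJ)/def2-SVP to B3LYP/6-31G(d)//B3LYP-D3(BJ)/def2-SVP, in electronic energy in the gas phase, raises the barrier, counted from the separated molecules, by 9.0 kcal/mol. For the other single-point level, going from B3LYP-D3(BJ)/def2-SVP to ωB97M-V/def2-TZVP//B3LYP-D3(BJ)/def2-SVP, in electronic energy in the gas phase, raises the barrier, counted from the separated molecules, by 1.5 kcal/mol.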